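The reactant `C[C:2]1([CH3:5])N[CH:1]=[C:8](O)[NH:4]1` is a five-membered ring in which C2 carries two methyl groups and sits between two nitrogen atoms, one of them N4. N4 is bonded in turn to C8, which bears the hydroxyl group and is drawn with a double bond to C1. C1 holds one hydrogen and is joined to the other ring nitrogen. In the product `C[C-:2]1N[C@@H:1]([CH3:5])[C:8](O)=[NH+:4]1` one of the methyl groups, C5, has left C2 and stands on C1. The whole change, with labels, is `C[C:2]1([CH3:5])N[CH:1]=[C:8](O)[NH:4]1>>C[C-:2]1N[C@@H:1]([CH3:5])[C:8](O)=[NH+:4]1`.

Read from the drawings, C2-C5 breaks and C5-C1 forms, so a methyl group passes across the ring from one carbon to another. C8-C1 drops to a single bond, and C1 becomes a stereocentre. The product is drawn with a formal negative charge on C2 and a formal positive charge on N4, which now has a double bond to C8.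

The saddle point of this methyl shift and the minima on both sides of it were optimised at B3LYP-D3(BJ)/def2-SVP in the gas phase. The two other levels considered are single points on those structures. Two questions are open. How high is the barrier of such a shift? And by how much does the number differ when the energy is taken at another level?

A convention is needed for what comes next: unless something else is named, an energy here is an electronic energy at B3LYP-D3(BJ)/def2-SVP in the gas phase, and a barrier is counted from the minimum at the reactant end of the path.

The shifts are taken up ahead of the barriers themselves. Set against B3LYP-D3(BJ)/def2-SVP, M06-2X/def2-TZVP//B3LYP-D3(BJ)/def2-SVP raises the barrier, counted from the minimum at the reactant end of the path, by 6.9 kcal/mol, both in electronic energy in the gas phase. For the third level, set against B3LYP-D3(BJ)/def2-SVP, ωB97M-V/def2-TZVP//B3LYP-D3(BJ)/def2-SVP raises the barrier, counted from the minimum at the reactant end of the path, by 7.3 kcal/mol, both in electronic energy in the gas phase.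

As for the barriers, in the same sequence of levels, with the saddle point and the minima on both sides kept as optimised at B3LYP-D3(BJ)/def2-SVP, the barrier in electronic energy above the minimum at the reactant end of the path in the gas phase comes to 80.1 kcal/mol at B3LYP-D3(BJ)/def2-SVP, 87.0 kcal/mol at M06-2X/def2-TZVP and 87.4 kcal/mol at ωB97M-V/def2-TZVP.

What of the energy of the charge-separated product against the reactant? The optimisation level gives a reaction energy of 35.5 kcal/mol in electronic energy between the minima at the two ends of the path at B3LYP-D3(BJ)/def2-SVP in the gas phase. The second level yields a reaction energy of 40.9 kcal/mol in electronic energy between the minima at the two ends of the path at M06-2X/def2-TZVP//B3LYP-D3(BJ)/def2-SVP in the gas phase. The third level returns a reaction energy of 41.9 kcal/mol in electronic energy between the minima at the two ends of the path at ωB97M-V/def2-TZVP//B3LYP-D3(BJ)/def2-SVP in the gas phase.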